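The forecaster's first thought, as I retell it to myself: the carbon end of the three-atom partner should seek the alkene carbon that stands away from the formyl group. The forecaster reasoned that the conjugated carbonyl polarises the alkene toward that carbon. It reasoned that the nitrogen end would close onto the carbon next to the formyl group.

Let me fix the names before I go on. The reaction is `[CH2:2]=[N+:4]=[N-:7].C[C:6](C)=[CH:3]C=O>>C[C:6]1(C)[CH2:2][N:4]=[N:7][C@@H:3]1C=O`, and partner A is `[CH2:2]=[N+:4]=[N-:7]`, which bears C2, N4 and N7, and partner B is `C[C:6](C)=[CH:3]C=O`, which bears C3 and C6. I read the drawing. C6 carries two methyl groups. C3 carries the formyl group. C2-C6 forms and N7-C3 forms. The product contains a ring of five atoms.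

Now the lengths, still from the forecaster's side. The forecaster argued that the polarisation of the alkene should push the carbon-carbon contact on, so that the two new bonds would be very unequal. It thought that the two methyl groups on C6 would also hamper the approach of C2. I note that both bonds were expected to be long at the saddle point, and that the carbon-nitrogen one was expected to be the longer.

Next its barrier. The forecaster judged that a reactive three-atom partner and a formyl group on the alkene should keep the climb moderate. It reasoned that the two methyl groups would make the bond at C6 costlier to build.

Then the position. The forecaster reasoned that long forming bonds and an unclosed ring should mean an early saddle point. It pictured that the planar carbons would only have begun to pyramidalise.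

That is the forecast. I commit to it and turn to the calculation.

Geometry comes up for me now. The optimised saddle point is a ring of five reacting atoms, with the formyl group s-cis to the reacting alkene bond, and it has a single imaginary frequency of 410i cm-1. I look at the carbon-carbon contact. The structure shows C2-C6 at 2.10 Å at the transition state. The forecast of 2.20 Å for C2-C6 was 0.10 Å too long, which counts as a hit. For scale, I set beside it C2-C6 at 1.54 Å at the product end of the path.

Now the other contact. Here I find N7-C3 at 2.49 Å at the transition state. On this second distance, the forecast of 2.60 Å for N7-C3 was 0.11 Å too long, which counts as a hit. The finished ring has N7-C3 at 1.52 Å at the product end of the path.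

How does the imaginary mode divide itself between the two? I check: of the stretching of the two forming bonds in the imaginary mode, C2-C6 makes up 75%.

How far have the bonds come? I need a convention here: the charges are IAO charges and the bond orders are of Wiberg's kind, in the IAO basis, at B3LYP-D3(BJ)/def2-SVP. With that fixed, C2-C6 has covered 44% of the way to its product bond order at the transition state, and N7-C3 has covered 22% of the way to its product bond order. I also note that on average the two forming bonds stand at 33% of their change in bond order. The old alkene bond keeps a bond order of 1.41 for C6-C3. Where on the path does this place the saddle point? The blind forecast that the transition state would be early holds: the saddle point is early.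

I glance at one charge pair. The computed charges give C2 with a charge of -0.42 e at the reactant end of the path and then C2 with a charge of -0.27 e at the transition state.

Energies remain. I state the convention once: unless something else is named, an energy here is an enthalpy at ωB97M-V/def2-TZVP on geometries from B3LYP-D3(BJ)/def2-SVP in the gas phase, and a barrier is counted from the complex of the two partners. What does bending the partners cost? I read that the electronic distortion energy of partner A at B3LYP-D3(BJ)/def2-SVP in the gas phase, 16.1 kcal/mol, is larger than that of partner B, 11.8 kcal/mol. Against this stands an electronic interaction energy of -17.4 kcal/mol between the two distorted partners at the transition state at B3LYP-D3(BJ)/def2-SVP in the gas phase. At the far end of the path, ring closure brings a -24.2 kcal/mol reaction energy in enthalpy between the minima at the two ends of the path at ωB97M-V/def2-TZVP//B3LYP-D3(BJ)/def2-SVP in the gas phase.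

One question is left: how high is the climb? The computed answer is a 17.7 kcal/mol barrier in enthalpy above the complex of the two partners at ωB97M-V/def2-TZVP//B3LYP-D3(BJ)/def2-SVP in the gas phase. As to that height, the blind forecast of 13.0 kcal/mol for the barrier in enthalpy above the complex of the two partners at ωB97M-V/def2-TZVP//B3LYP-D3(BJ)/def2-SVP in the gas phase was 4.7 kcal/mol too low.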